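`Fc1ccccc1[C:4]1=[CH:1][CH:8]=[CH:2][CH2:9][S:7]1`

We change one group, the one on C4: it is 2-fluorophenyl in one member and methoxycarbonyl in the other, and the rest of the molecule stays as it is. Let us draw the 2-fluorophenyl member as a reaction, `Fc1ccccc1[C:4]1=[CH:1][CH:8]=[CH:2][CH2:9][S:7]1>>Fc1ccccc1[C:4](/[CH:1]=[CH:8]\[CH:2]=[CH2:9])=[S:7]`, and put its partner beside it, `COC(=O)C1=CC=CCS1`.

Walk round the ring: C4, C1, C8, C2, C9, S7, six atoms, with C9 as the methylene between C2 and the sulfur. In the drawn reaction S7-C9 breaks, and the ring opens to a chain. Along that chain the double bonds move: S7-C4 rises to a double bond, C1-C4 drops to a single bond, C8-C1 rises to a double bond, C2-C8 drops to a single bond, and C9-C2 rises to a double bond.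

Where does our group stand in all this? C4 is bonded to S7, so the group stands next to the breaking bond, on an atom that keeps all its neighbours. That leaves us with three questions. How high is the barrier to this opening with each group? Where does each step end? And at the transition state, what charge sits on each end of the breaking bond?

Before we put any energy on the board: unless the sentence names something else, read every energy as electronic energy at ωB97M-V/def2-TZVP on geometries from B3LYP-D3(BJ)/def2-SVP in the gas phase and every barrier as measured from the reactant at its lowest located minimum. For the opening of the ring, from the methoxycarbonyl member to the 2-fluorophenyl member the barrier in electronic energy above the reactant at its lowest located minimum at ωB97M-V/def2-TZVP//B3LYP-D3(BJ)/def2-SVP in the gas phase goes down by 2.3 kcal/mol, from 35.8 kcal/mol to 33.5 kcal/mol. Beside it on the board goes a second pair of numbers: the barrier in electronic energy above the reactant at its lowest located minimum at B3LYP-D3(BJ)/def2-SVP in the gas phase for the 2-fluorophenyl member, 26.6 kcal/mol, is lower than that for the methoxycarbonyl member, 28.5 kcal/mol.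

Now the end of each path, where the chain has formed. The reaction energy in electronic energy between the reactant and the product, each at its lowest located minimum at ωB97M-V/def2-TZVP//B3LYP-D3(BJ)/def2-SVP in the gas phase for the methoxycarbonyl member, 25.3 kcal/mol, is higher than that for the 2-fluorophenyl member, 20.9 kcal/mol.

We turn to the two saddle points and hold them side by side. One convention comes with them: charges are IAO charges and bond orders are Wiberg bond orders in the IAO basis, at B3LYP-D3(BJ)/def2-SVP. Where does each transition state stand on its path? The transition state is late in both members.

The varied group sits on the atom bonded to S7. The end of the breaking bond to ask about next is therefore the sulfur. At that atom, the charge on S7 at the transition state of the methoxycarbonyl member, -0.01 e, is more positive than that at the transition state of the 2-fluorophenyl member, -0.07 e.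

Then we cross the breaking bond to C9, the methylene carbon, two bonds away from C4. There, the charge on C9 at the transition state of the methoxycarbonyl member, -0.21 e, and that at the transition state of the 2-fluorophenyl member, -0.21 e, are about the same.

Does the charge on S7 go along with the barrier in this pair?

In this pair the lower barrier in electronic energy above the reactant at its lowest located minimum at ωB97M-V/def2-TZVP//B3LYP-D3(BJ)/def2-SVP in the gas phase goes with the more negative charge on S7 at the transition state.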